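`COc1cccc([C@@H:6]2[CH:3]=[CH:1][CH2:7][S@:2](=O)[O:4]2)c1`

The ring in which the bonds change runs from C6 through C3, C1, C7, S2 and O4 back to C6, and it is the ring of the reactant in `COc1cccc([C@@H:6]2[CH:3]=[CH:1][CH2:7][S@:2](=O)[O:4]2)c1>>COc1cccc(/[CH:6]=[CH:3]/[CH:1]=[CH2:7])c1.O=[S:2]=[O:4]`.

The step drawn here, read from left to right, is a retro-hetero-Diels-Alder loss of sulfur dioxide from a sultine to a diene.

In the reactant, C6 is bound to O4 and to C3, and it carries one hydrogen and an aryl group, a phenyl ring with a methoxy group meta to the ring carbon attached to C6. C6 is a stereocentre as drawn. C3 stands next to C6 and carries one hydrogen; C1 stands next to C3 and also carries one hydrogen, and these two carbons share the one carbon-carbon double bond of the sultine ring. C7 is a methylene carbon between C1 and S2. S2 is bound to C7 and to O4, carries a further oxygen by a double bond outside the ring, and is a stereocentre as drawn too. O4 bridges S2 and C6.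

Two bonds break in this step: C7-S2, which joins the methylene end to sulfur, and C6-O4, which joins the aryl-bearing carbon to the ring oxygen. No bond forms between atoms that were apart in the reactant. The remaining changes lie in bonds already present. C7-C1 rises to a double bond, C3-C6 rises to a double bond, and O4-S2 rises to a double bond. C1-C3 drops to a single bond. The one double bond of the ring is thus replaced by two double bonds, one on each side of it.

On the right of the arrow stand two molecules. The diene is an open chain from C6 through C3 and C1 to C7, with a trans double bond at C3-C6 as drawn and a methylene end at C7. The aryl group, with its methoxy group untouched, stays on C6 and now stands directly on a double bond. Sulfur dioxide leaves with S2, O4 and the oxygen that lay outside the ring.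

At the saddle point the reacting atoms form a ring of six atoms, and the shape of the transition state is endo.

How far a bond has come means the share that it has made of its change in Wiberg bond order between the path's two ends; energies are electronic, at B3LYP-D3(BJ)/def2-SVP, in the gas phase, counted from the minimum at the reactant end of the path. 16.1 kcal/mol is the barrier, +4.5 kcal/mol the reaction energy. At the saddle point C7-S2 measures 2.18 Å (bond order 0.48) and C6-O4 measures 1.97 Å (bond order 0.40). There the two breaking bonds have come 51% of their way on the mean; in its class, 63 steps computed alike, the median is 56% and eight of ten lie between 52% and 57%: this step lies at the lower edge of that span, within a point of its end. Halved at the median of their reaction energies, +7.4 kcal/mol, these steps show a median of 54% at the saddle points of the less uphill half and of 56% in the other half: in this class the bonds have come less far at the saddle points of the less uphill steps; this step is of the less uphill half. Beside two other classes computed alike, from the most downhill on, each with its median reaction energy and the median of how far the bonds have come at its saddle points: a Diels-Alder reaction with an alkyne as the dienophile, 78 steps: -54.9 kcal/mol, 29%; a 1,3-shift of a silyl group from carbon to oxygen, 56 steps: -7.7 kcal/mol, 54%; this step's class, 63 steps: +7.4 kcal/mol, 56%. On a next step of this step's class allow for 4 points to either side of the class's median: eight of ten or more of its steps lie within that; less far the less uphill that next step is.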